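Student: What happens in this step, and how far apart do its barriers lie in two kinds of calculation? `[H]/N=C1\C[CH2:8][C:3]1(C)[C-:1]=[NH2+:7]>>[H]/N=C1\C[CH2:8][C:1]([NH2:7])=[C:3]1C`

Tutor: C8-C1 has to be made and C8-C3 has to be broken. What changes in this step is this: a carbon-carbon bond forms, a carbon-carbon bond breaks, a carbon-carbon single bond becomes a double bond and a carbon-nitrogen double bond becomes a single bond; the class of this step holds steps that start from one molecule, taken from a public data set and computed anew, that share one pattern of such changes with it. Of a structure only the changing bonds, and which of them have an atom in common, decide on membership; 10 non-hydrogen atoms is the largest member's size.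

The reactant is built on a four-membered carbon ring. One ring carbon carries a double bond to a nitrogen outside the ring, and that nitrogen bears one hydrogen. Going round from that carbon come a methylene group, then C8, also a methylene group, and then C3. The four bonds of C3 go to C8, to the ring carbon with the double bond to nitrogen, to a methyl group and to C1. C1 stands outside the ring, has no hydrogen and bears a formal negative charge. Its double bond goes to N7, which carries two hydrogens and a formal positive charge. At the saddle point the reacting atoms C8, C3 and C1 form a three-membered ring, and N7 lies outside it. The product is a five-membered carbon ring with C1 as its new member. C1-C3 rises to a double bond in that ring, and C1-N7 drops to a single bond, which makes N7 an amino group on C1 with no formal charge left on either atom. C3 now bears the methyl group and the double bond.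

Electronic energies in the gas phase, barriers from the minimum at the reactant end of the path; both levels on geometries from B3LYP-D3(BJ)/def2-SVP. This step's barrier reads 22.3 kcal/mol at B3LYP-D3(BJ)/def2-SVP and 23.4 kcal/mol at ωB97M-V/def2-TZVP, a move by +1.1 kcal/mol. The 137 steps of its class computed alike show +3.5 kcal/mol in the median for that change, eight of ten between +1.8 kcal/mol and +5.4 kcal/mol: this step lies under the lower end of that span. Add the class's median to a barrier at B3LYP-D3(BJ)/def2-SVP: in eight of ten or more of these steps the sum lay within 1.9 kcal/mol of the barrier at ωB97M-V/def2-TZVP; on a next step of the class allow for as much. This step's own barriers, 22.3 kcal/mol at B3LYP-D3(BJ)/def2-SVP and 23.4 kcal/mol at ωB97M-V/def2-TZVP, differ by 1.1 kcal/mol; the sum with the median, 25.8 kcal/mol, is 2.4 kcal/mol off, outside the allowance; on this step the median added makes the miss larger, not smaller. This step is itself among the 137 steps counted.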